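`CC[N:1]1[CH2:6][CH2:9][C:4]1=O>>CC[N:1]=[C:4]=O.[CH2:6]=[CH2:9]`

`COc1ccc([N:1]2[CH2:6][CH2:9][C:4]2=O)cc1>>COc1ccc([N:1]=[C:4]=O)cc1.[CH2:6]=[CH2:9]`

Read from left to right, both reactions drawn here are of one class: each is a [2+2] cycloreversion of a beta-lactam to an alkene and an isocyanate.

The single change between the two structures is the group on N1: the ethyl member carries an ethyl group there, and the 4-methoxyphenyl member carries a benzene ring with a methoxy group at the position para to N1. Each starting molecule is a beta-lactam, a four-membered ring of N1, C6, C9 and C4. C4 is the carbonyl carbon, bonded to N1 as in any amide, and C6 and C9 are plain methylene carbons. In both members two ring bonds break, C9-C4 and C6-N1, and these two lie opposite each other in the ring. The other two ring bonds stay: C9-C6 rises to a double bond, and N1-C4 rises to a double bond. The changed group is attached directly to N1, an atom that loses a bond, and the methoxy oxygen of the 4-methoxyphenyl member stands at the opposite end of the benzene ring. The products are ethylene, made of C6 and C9, and an isocyanate built on N1 and C4: ethyl isocyanate from the ethyl member, 4-methoxyphenyl isocyanate from the 4-methoxyphenyl member.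

The barriers are given at B3LYP-D3(BJ)/def2-SVP, in the gas phase, all of them; the two barriers have the same kind of zero: the reactant at its lowest located minimum; at 1.0 kcal/mol or less a gap counts as too close to call; both kinds of energy rest on the geometries computed at B3LYP-D3(BJ)/def2-SVP, and the harmonic frequencies are computed there too; for the free energies every molecule counts as an ideal gas at 1 atm and 298.15 K. The barriers in electronic energy are 58.6 kcal/mol for the ethyl member and 56.4 kcal/mol for the 4-methoxyphenyl member: the two lie 2.2 kcal/mol apart, and the 4-methoxyphenyl member has the lower barrier. In free energy the calculation gives 54.6 kcal/mol for the ethyl member and 53.4 kcal/mol for the 4-methoxyphenyl member; between the two lies a gap of 1.2 kcal/mol, the 4-methoxyphenyl member being the lower. With the change of the kind of energy the ethyl member's barrier moves by -4.0 kcal/mol and the 4-methoxyphenyl member's by -3.0 kcal/mol; with its sign, as the 4-methoxyphenyl member's barrier less the ethyl member's, the gap reads -2.2 kcal/mol and then -1.2 kcal/mol: a move of 1.0 kcal/mol. Over 41 counted pairs, made of 32 reactions of this class, the sizes of the moves have these medians: 4.2 kcal/mol for a barrier, 0.6 kcal/mol for a gap; for eight of ten gaps the move is 1.0 kcal/mol or less; of the 12 pairs with a called gap in electronic energy the order is the same in free energy for 8, the other way round for none and too close to call for 4; this pair is one of those counted. For a further pair of this class, the gap in electronic energy stands for the gap in free energy, give or take 1.0 kcal/mol in eight cases of ten; a barrier by itself moves by 4.2 kcal/mol in the median, at least twice as far as a gap (0.6 kcal/mol); these numbers are on the change of the kind of energy alone, not on how true the harmonic treatment is. This pair's gap moves by 1.0 kcal/mol, within the allowance of 1.0 kcal/mol; and the order stands: the lower barrier is the 4-methoxyphenyl member's in electronic energy and in free energy.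

How often such an estimate holds was counted on some computed cases of the class; for further cases it may hold less often.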